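A: The problem as set. Take `[H]/N=[C:5](N)\[C:2](=N/[H])[NH:9][C:1](C)=O>>[H]/N=[C:5](/N)[C:1](C)=O.N=[C:2]=[NH:9]`. How high is the barrier above the reactant, and which of C2-C5 and C1-C5 is further along at the transition state? The convention comes next. The saddle point and the energies are the RGD1 data set's: electronic energies at B3LYP-D3/TZVP in the gas phase, each side as the set optimised it, each molecule on its own. The set assigned the saddle point to this reaction with a trained classifier and reports no path followed from it at a DFT level. Bond orders (Wiberg, IAO basis) and IAO charges are ours, at B3LYP-D3(BJ)/def2-SVP on the set's geometries.

B: Begin with the drawn structures. Which bonds change?

A: In the reactant the acetyl carbon C1 is bonded to N9, N9 to C2, and C2 to C5. In the products C1 is bonded to C5, and C2 and N9 belong to the second molecule. So C1-C5 forms, while C2-C5 breaks and N9-C1 breaks. The reacting atoms form a ring of four atoms at the transition state.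

B: What would one expect for the barrier from the structures alone?

A: The forecaster reasoned that a four-membered arrangement overlaps poorly and that two strong bonds are given up for too small a return. It thought the acyl carbon could take up electron density through its carbonyl group, which should ease the migration. The forecaster judged C5 a poor nucleophile until C2-C5 has largely broken, so a high barrier was expected.

B: And the geometry?

A: The forecaster pictured the acetyl group as something like an acylium ion hanging between N9 and C5. N9-C1 should then be strongly stretched, and C1-C5 was expected to stand beyond a single bond.

B: Now the computed energies.

A: The calculation gives a barrier of 83.2 kcal/mol above the reactant. On that height: the blind forecast of 85.0 kcal/mol for the barrier came out 1.8 kcal/mol too high, which counts as a hit. Between the two sides there is a reaction energy of 26.8 kcal/mol. The back reaction has a reverse barrier above the separate products that comes to 56.3 kcal/mol.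

B: What are the distances in the ring?

A: The optimised saddle point has C1-C5 at 1.94 Å and C2-C5 at 2.15 Å and N9-C1 at 1.58 Å at the transition state. The forecast of 1.95 Å for C1-C5 came out 0.01 Å too long, which counts as a hit. For the amide bond, the forecast of 2.00 Å for N9-C1 came out 0.42 Å too long.

B: How far has each of the two carbon-carbon bonds come?

A: By bond order, C2-C5 stands at 73% of its change in bond order, and C1-C5 stands at 51% of its change in bond order.

In short: a barrier of 83.2 kcal/mol above the reactant at B3LYP-D3/TZVP; C2-C5 further along than C1-C5 at the transition state.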